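`C[C-:9]=[N+:7]=NN.[CH4:4]`

Starting from the drawing: C9 carries one methyl group and a double bond to N7, and those are all of its bonds. It bears the formal minus charge, and N7, right next to it, bears the formal plus. The whole step as drawn: `C[C-:9]=[N+:7]=NN.[CH4:4]>>C[CH:9](/[N:7]=N\N)[CH3:4]`. Its class: steps of two public data sets, computed anew, in which bonds between the same elements form, break and change their order in the same pattern.

My notes on the two molecules. The first, `C[C-:9]=[N+:7]=NN`, is a short open chain of five heavy atoms: the methyl carbon, C9, N7, a second nitrogen, and a terminal amino nitrogen. N7 has two double bonds, one to C9 and one to that second nitrogen, and it carries no hydrogen. C9 carries none either, and the second nitrogen has the amino group as its only other neighbour. The other molecule is plain methane, `[CH4:4]`. C4 is its carbon, and H4 is the one of its four hydrogens that moves; the other three stay on C4.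

Now the changes, read off the two sides of the arrow. C4-H4 breaks. C9-H4 and C9-C4 are the new bonds, so both halves of that methane bond end up on the same carbon. C9-N7 drops to a single bond. In the product, `C[CH:9]([CH3:4])/[N:7]=N\N`, C9 bears the former H4, N7 and two methyl groups, one of them built on C4, and the formal charges are gone. The nitrogen-nitrogen double bond next to N7 and the amino group are drawn on both sides of the arrow. At the saddle point C9, H4 and C4 form a ring of three atoms, and C9-N7 lies outside that ring.

Gas phase, electronic energies, barriers from the separated molecules; the geometries come from B3LYP-D3(BJ)/def2-SVP. This step's barrier reads 39.5 kcal/mol at B3LYP/def2-SVP and 34.7 kcal/mol at B3LYP-D3(BJ)/def2-SVP, a move by -4.8 kcal/mol. Eight of ten of the 48 steps of its class computed alike show a move between -6.2 kcal/mol and -3.6 kcal/mol, with a median of -4.5 kcal/mol: this step lies inside that span. Add the class's median to a barrier at B3LYP/def2-SVP: in eight of ten or more of these steps the sum lay within 1.7 kcal/mol of the barrier at B3LYP-D3(BJ)/def2-SVP; on a next step of the class allow for as much. On this step itself 39.5 kcal/mol with the median added gives 35.0 kcal/mol, 0.3 kcal/mol from the 34.7 kcal/mol at B3LYP-D3(BJ)/def2-SVP: within that allowance; without the median added the miss is 4.8 kcal/mol; this step is one of the 48 steps counted.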